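One reactant, `COC(=O)C[N+:2](=[CH2:3])[O-:1]`, has three reacting atoms in a row: C3 is an unsubstituted methylene end, doubly bonded to N2; N2 carries a formal positive charge and a methylene group that leads on to a methyl ester; O1, singly bonded to N2, carries a formal negative charge. The other reactant, `CC/[CH:9]=[CH:6]/C=O`, has a trans double bond C6-C9: C6 bears a formyl group and one hydrogen, and C9 bears an ethyl group and one hydrogen. The reaction as drawn is `COC(=O)C[N+:2](=[CH2:3])[O-:1].CC/[CH:9]=[CH:6]/C=O>>CC[C@@H:9]1[O:1][N:2](CC(=O)OC)[CH2:3][C@H:6]1C=O`. The step drawn here, read from left to right, is a 1,3-dipolar cycloaddition of a nitrone to an alkene. Two bonds form: C3-C6 links the methylene end to the formyl-bearing carbon, and O1-C9 links the oxygen to the ethyl-bearing carbon. C3-N2 drops to a single bond, and C6-C9 drops to a single bond. What is new in the product is a five-membered ring of O1, N2, C3, C6 and C9, in which N2 and O1 carry no formal charge and C6 and C9 are stereocentres. At the saddle point the reacting atoms form a ring of five atoms; the shape is exo, with formyl as the reference group, and s-trans at the carbonyl group on C6. Measured from the separated molecules, the two barriers share one level, B3LYP-D3(BJ)/def2-SVP, which also gave geometries and harmonic frequencies; each gas counts as ideal, 1 atm, 298.15 K; in this class two molecules meet at the saddle point. To reach a free energy of activation the electronic barrier is corrected for zero-point energy, for thermal enthalpy and, through minus the temperature times its change, for entropy. For this step the calculation gives 3.4 kcal/mol in electronic energy and 19.4 kcal/mol in free energy: its correction is +16.0 kcal/mol. Two molecules become one unit at the saddle point, so free motion turns into vibration: the entropy term alone comes to +14.9 kcal/mol. Counted over 318 of the class's steps, the correction has a median of +14.6 kcal/mol; the middle four fifths reach from +13.6 kcal/mol to +15.5 kcal/mol; the step told here lies over that range. The rule to carry over: electronic barrier plus 14.6 kcal/mol gives the barrier in free energy, within 1.0 kcal/mol for at least four in five counted steps. This step's own sum, 18.0 kcal/mol, misses the computed 19.4 kcal/mol by 1.4 kcal/mol: outside the margin. With the geometries unchanged, a better level, ωB97M-V/def2-TZVP, gives this step an electronic barrier of 10.4 kcal/mol.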